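On seeing the two structures, the forecaster thought of a four-membered ring closing from two double bonds, one from each molecule. The drawn molecules are `CN=O` and `N=C=O`, and the product is `Cn1oc(=N)o1`. In labelled form the step reads `C[N:3]=[O:8].N=[C:2]=[O:4]>>C[n:3]1[o:4][c:2](=N)[o:8]1`. N3-O4 forms and O8-C2 forms. The product ring as drawn counts four atoms, with a methyl group on its nitrogen and an imine nitrogen outside the ring on its carbon.

Which bond would be the more contracted at the saddle point? The forecaster reasoned that C2 should be the most electrophilic site, since two heteroatoms flank it. It reasoned that O8 carries lone pairs and should act as the nucleophile toward that carbon. The forecaster judged N3 to be electrophilic itself and O4 to be a poor nucleophile, so it expected N3-O4 to be the longer of the two new contacts. The methyl group on N3 was thought to change nothing in that ordering.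

Where on the way from reactants to product would the saddle point lie? The forecaster argued that two double bonds are given up for single bonds only, and that the ring holds two weak nitrogen-oxygen bonds. The step should therefore cost energy overall, and the transition state was expected to be late, with the ring close to shut.

How high would the climb be? The forecaster expected a cost from breaking up the cumulene, from separating charge and from closing so small a ring.

Now to the calculation, and to names before anything else: partner A is `C[N:3]=[O:8]`, which bears N3 and O8, and partner B is `N=[C:2]=[O:4]`, which bears C2 and O4. At the saddle point the reacting atoms form a ring of four atoms, and along the path the bonds change in one stage.

The geometry comes next, one contact at a time. The optimised saddle point has an N3-O4 distance of 1.90 Å at the transition state, against an N3-O4 distance of 1.46 Å at the product end of the path. The blind forecast of 2.05 Å for N3-O4 at the transition state is 0.15 Å longer than the calculated value and counts as a hit.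

For the contact between oxygen and carbon, the same structure shows an O8-C2 distance of 1.68 Å, and the ring once closed has an O8-C2 distance of 1.37 Å at the product end of the path. On this second length, the blind forecast of 1.75 Å for O8-C2 at the transition state is 0.07 Å longer than the calculated value and counts as a hit.

How far have the bonds come at that geometry? A convention is needed here: the bond orders are of Wiberg's kind, in the IAO basis and the charges are IAO charges, at B3LYP-D3(BJ)/def2-SVP. By that count, N3-O4 has made 46% of its change in bond order at the transition state, and O8-C2 has made 52% of its change in bond order. The two bonds already present in the partners stand at a bond order of 1.26 for N3-O8 and a bond order of 1.36 for C2-O4. Over both new bonds, the two forming bonds have made 49% of their change in bond order on average, and the analysis assigns a synchronicity of 0.94 at the transition state. As for the place of the saddle point on the path, the blind forecast that the transition state would be late does not hold: the saddle point is central.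

Does charge pass from one molecule to the other? The population analysis leaves a net charge of 0.01 e on partner A at the transition state and a net charge of -0.01 e on partner B at the transition state.

What remains is the height. For the energies, barriers are counted from the separated molecules; unless something else is named they are given in electronic energy, in the gas phase, at ωB97M-V/def2-TZVP//B3LYP-D3(BJ)/def2-SVP. The climb can be taken apart at the level of the geometry: the 10.5 kcal/mol of electronic energy to distort partner A, the 24.8 kcal/mol of electronic energy to distort partner B and the electronic interaction energy of 20.1 kcal/mol between them add up to the barrier of 55.4 kcal/mol in electronic energy above the separated molecules at B3LYP-D3(BJ)/def2-SVP in the gas phase. Between the two molecules, the electronic distortion energy of partner A at B3LYP-D3(BJ)/def2-SVP in the gas phase, 10.5 kcal/mol, is smaller than that of partner B, 24.8 kcal/mol.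

With the energy refined on the same geometry, the calculation arrives at a barrier of 60.1 kcal/mol in electronic energy above the separated molecules at ωB97M-V/def2-TZVP//B3LYP-D3(BJ)/def2-SVP in the gas phase. The blind forecast of 32.0 kcal/mol for the barrier in electronic energy above the separated molecules at ωB97M-V/def2-TZVP//B3LYP-D3(BJ)/def2-SVP in the gas phase lies 28.1 kcal/mol under the calculated value.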